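Which bonds are new and which are gone in the step `C1CC([C:8]([CH:4]=[CH2:9])=[N+:6]=[N-:1])C1>>C1CC([C:8]2=[CH:4][CH2:9][N:1]=[N:6]2)C1`? As drawn, from left to right, this step is a 1,5-electrocyclisation of a vinyldiazo compound to a 3H-pyrazole. On the left, C8 carries a cyclobutyl group, a ring of four carbons, and is double-bonded to N6 of the diazo group, which ends in N1. N6 bears the formal plus charge and N1 the formal minus charge. C8 is also bonded to C4, a vinyl carbon with one hydrogen, and C4 is double-bonded to the methylene end C9, which has two hydrogens. On the right stands a ring of five atoms, C8, C4, C9, N1 and N6, with the cyclobutyl group on C8 and no formal charge. C9-N1 forms as the one new bond, and it closes that ring. No bond is gone. C4-C8 rises to a double bond, and C9-C4 drops to a single bond. The carbon-nitrogen bond of the diazo group, double on the left, is single in the ring. Only the level of the energy changes: the geometries are those of B3LYP-D3(BJ)/def2-SVP; by reaction energy is meant the difference between the reactant and the product, each at its lowest located minimum; all energies are electronic energies in the gas phase. For this step the calculation gives a reaction energy of -8.6 kcal/mol at B3LYP/def2-SVP and of -8.2 kcal/mol at B3LYP-D3(BJ)/def2-SVP: the reaction energy shifts by +0.4 kcal/mol. Among the 97 steps counted for this class, the median shift is +0.4 kcal/mol, with eight of ten between 0.0 kcal/mol and +0.7 kcal/mol; among those counted, this step lies inside that span. On a further step of the class, its reaction energy at B3LYP/def2-SVP plus 0.4 kcal/mol stands for the one at B3LYP-D3(BJ)/def2-SVP, with a margin of 0.4 kcal/mol, as far as that span reaches from the median; the margin tells how well the one level can stand in for the other in this class, not how accurate either is. Worked on this step, -8.6 kcal/mol plus 0.4 kcal/mol makes -8.2 kcal/mol: the value at B3LYP-D3(BJ)/def2-SVP, to the tenth. This step's reaction energy is better taken from ωB97M-V/def2-TZVP, which on the same geometries gives -15.9 kcal/mol.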